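In `N#CC[C:9](CC#N)=[C:5]=O.[CH:7]#[CH:1]>>N#CC[C:9]1(CC#N)[C:5](=O)[CH:7]=[CH:1]1`, two bonds have to be made, C9-C1 and C5-C7, and one link each has to be given up in C9-C5 and C7-C1. The step drawn here, read from left to right, is a [2+2] cycloaddition of a ketene with an alkyne to a cyclobutenone. The left side holds two molecules. In the ketene `N#CC[C:9](=[C:5]=O)CC#N`, C5 is the central carbon, the one bearing oxygen, and C9 is the end carbon, bearing two cyanomethyl groups. The alkyne `[CH:7]#[CH:1]` is ethyne, with one hydrogen on each of C7 and C1 and no other substituent. The right side holds one molecule, the cyclobutenone `N#CC[C:9]1(CC#N)[CH:1]=[CH:7][C:5]1=O`. Its ring has four members, all of them carbon. C9-C5 is double in the ketene and single in the cyclobutenone; C7-C1 is triple in the alkyne and double in the cyclobutenone. On the product side, C5 is a ketone carbon and C9 is a quaternary carbon. The new bond C9-C1 joins the quaternary carbon to one alkene carbon, and the new bond C5-C7 joins the ketone carbon to the other. C7 and C1 are equivalent as drawn, so pairing C9 with C1 and pairing C9 with C7 give one and the same product. The two groups on C9 are identical, so C9 is no stereocentre. In this class two molecules become one; the two reaction energies told here are taken between the separate, relaxed molecules of the two sides, as the product side's energy less the reactant side's; energies, geometries and harmonic frequencies alike come from B3LYP-D3(BJ)/def2-SVP, gas phase; free energies are for ideal gases at 298.15 K, each species at 1 atm. The electronic reaction energy of this step, -48.0 kcal/mol, becomes -33.1 kcal/mol in free energy: the correction amounts to +14.9 kcal/mol. The entropy term alone comes to +12.1 kcal/mol: the product is one molecule where two moved and turned freely, and that motion is now vibration; the remaining +2.8 kcal/mol of the correction comes from zero-point energy and thermal enthalpy. Over 22,021 computed steps of every class in which two molecules become one (up to 28 non-hydrogen atoms), +18.1 kcal/mol is the median correction, and from +16.1 kcal/mol to +19.7 kcal/mol lie four in five; a step of an unknown class can go by this: add 18.1 kcal/mol to its electronic reaction energy, give or take 2.0 kcal/mol. The margin is too narrow for some kinds of joining, though, whose correction is only about 15 kcal/mol. Within the class, over 76 counted steps, the correction has its median at +15.9 kcal/mol; +15.0 kcal/mol to +17.3 kcal/mol holds four of five; the step told here stands under that range. For a further step of the class: add 15.9 kcal/mol to its electronic reaction energy to obtain the one in free energy; margin 1.4 kcal/mol (how far that range reaches from its median); both margins are on the correction between the two kinds of energy, neither on the level's own error. This step by the coarser rule: -29.9 kcal/mol, against -33.1 kcal/mol from the calculation, a gap of 3.2 kcal/mol, outside that rule's margin of 2.0 kcal/mol. With the class known, -48.0 kcal/mol plus 15.9 kcal/mol comes to -32.1 kcal/mol, which leaves 1.0 kcal/mol to the computed -33.1 kcal/mol, inside the class's margin of 1.4 kcal/mol; the nearer estimate is the class's; a step beyond the end of the class's range that lies nearer the median can still lie inside the class's margin, which is that range's longer side.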